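What could the forecaster see, and what not? It had the two drawn molecules, the list of bonds that change, and the method to be used. It had no energy, no length and no charge from any calculation. To fix the names: partner A is `C#[C:5][CH:3]([OH:1])[NH:8]C`, which bears O1, C3, C5, H1 and N8, and partner B is `[NH:7]=[C:2]=O`, which bears C2 and N7. The whole step reads `O=[C:2]=[NH:7].C#[C:5][CH:3]([OH:1])[NH:8]C>>C#[C:5][C:2](=O)[NH2:7].C[NH:8][CH:3]=[O:1]`.

From the drawing alone the bookkeeping is plain. C2-C5 forms and N7-H1 forms. C3-C5 breaks and O1-H1 breaks. The alkynyl carbon C5 moves from C3 to C2, and H1 moves from O1 to N7. The atoms O1, H1, N7, C2, C5 and C3 make up the ring of six at the saddle point, and N8 stands outside it.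

The forecaster reasoned that cleaving a carbon-carbon single bond in such a cyclic transfer should cost more than a simple proton shift but less than a homolysis, and it reasoned toward its barrier from there. It expected the proton to be partly on its way at the saddle point, with the bond from oxygen to hydrogen visibly stretched. The forecaster thought that the carbon-carbon cleavage would lag behind the proton motion, so that this bond should be stretched but not yet lost. Overall it expected a transition state midway between the two ends of the path.

What has to be known first? The geometry, starting with the breaking carbon-carbon bond. The optimised path begins with C3-C5 at 1.49 Å at the reactant end of the path, and the saddle point has C3-C5 at 1.75 Å at the transition state. On that distance, the forecast of 2.10 Å for C3-C5 was 0.35 Å too long.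

Where is the proton? Its bond to oxygen starts with O1-H1 at 0.97 Å at the reactant end of the path, and the saddle point has O1-H1 at 1.03 Å at the transition state. The forecast of 1.25 Å for O1-H1 was 0.22 Å too long.

And the two new contacts? The same structure shows C2-C5 at 1.80 Å and N7-H1 at 1.60 Å. For reference, the path ends with C2-C5 at 1.47 Å at the product end of the path and N7-H1 at 1.03 Å.

Lengths of different bonds are awkward to set side by side, and bond orders give a common scale. A word on definitions: the charges are IAO charges and the bond orders are of Wiberg's kind, in the IAO basis, at B3LYP-D3(BJ)/def2-SVP. For the forming pair, the bond order of N7-H1 at the transition state, 0.22, is smaller than that of C2-C5, 0.53. For the breaking pair, the bond order of C3-C5 at the transition state, 0.64, and that of O1-H1, 0.65, are about the same. On these lengths and bond orders, the forecast that the carbon-carbon cleavage would lag behind the proton motion does not hold. How do the two halves of the proton shift relate? At the transition state, O1-H1 and N7-H1 are about equally far along, and along the path O1-H1 and N7-H1 change together. Against the new carbon-carbon bond, along the path C2-C5 changes before O1-H1. The bond outside the ring takes part as well: the calculation finds a bond order of 1.13 for N8-C3 at the transition state, beside a bond order of 1.13 for C3-O1.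

Does charge move between the molecules? Partner A has given up 0.27 e of charge at the transition state. On the orbital side, the gap from the HOMO of partner A to the LUMO of partner B at B3LYP-D3(BJ)/def2-SVP, 6.5 eV, is smaller than the gap from the HOMO of partner B to the LUMO of partner A at B3LYP-D3(BJ)/def2-SVP, 8.8 eV.

How far along is the whole set of bonds? On average the four forming and breaking bonds stand at 33% of their change in bond order at the transition state, with a synchronicity of 0.78 at the transition state. The path has a single stage. As to where the saddle point lies, the blind forecast that the transition state would be central does not hold: the saddle point is early.

The energies remain, and they need a convention: the level is ωB97M-V/def2-TZVP//B3LYP-D3(BJ)/def2-SVP in the gas phase and the energies are given in electronic energy, unless something else is named; a barrier is counted from the complex of the two partners. Between the ends of the path the computation yields a -22.7 kcal/mol reaction energy in electronic energy between the minima at the two ends of the path at ωB97M-V/def2-TZVP//B3LYP-D3(BJ)/def2-SVP in the gas phase. How high is the climb? It comes out as a 42.6 kcal/mol barrier in electronic energy above the complex of the two partners at ωB97M-V/def2-TZVP//B3LYP-D3(BJ)/def2-SVP in the gas phase. In the matter of the height, the blind forecast of 31.0 kcal/mol for the barrier in electronic energy above the complex of the two partners at ωB97M-V/def2-TZVP//B3LYP-D3(BJ)/def2-SVP in the gas phase was 11.6 kcal/mol too low.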